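In `Cl[C:9]1=[C:10](C2CC2)[O:2][C:1](=[O:8])[C:6]1=[O:3]>>[O+:8]#[C-:1].Cl[C:9]([C:10](C1CC1)=[O:2])=[C:6]=[O:3]`, a chlorine atom sits on C9, next to the ketone carbon C6, and a cyclopropyl group sits on C10, next to the ring oxygen O2.

The step drawn here, read from left to right, is a loss of carbon monoxide from a furan-2,3-dione to an alpha-oxoketene.

The reactant `[O:8]=[C:1]1[O:2][C:10](C2CC2)=[C:9](Cl)[C:6]1=[O:3]` is a five-membered ring of C1, O2, C10, C9 and C6, with a double bond between C9 and C10 and O3 as the ketone oxygen on C6. C1 carries O8 as a carbonyl oxygen and is bonded to both O2 and C6. Two bonds break, O2-C1 and C1-C6, and the ring opens. C1 leaves with O8 as `[C-:1]#[O+:8]`, where C1-O8 is drawn as a triple bond, with a formal negative charge on C1 and a formal positive charge on O8. The other product, `[O:3]=[C:6]=[C:9](Cl)[C:10](=[O:2])C1CC1`, is an open chain. C10-O2 rises to a double bond, which makes C10 a ketone carbon bearing the cyclopropyl group. C9-C10 drops to a single bond. C6-C9 rises to a double bond, and C6 then has double bonds to both C9 and O3. C9 links this ketene carbon to the ketone carbon C10.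

A barrier is counted from the reactant at its lowest located minimum; barriers are told in electronic energy, at B3LYP-D3(BJ)/def2-SVP; no structure was relaxed in a solvent model: each such model acts on the gas-phase geometries as they are. This step's barrier stands at 30.9 kcal/mol in the gas phase and at 34.9 kcal/mol in a conductor-like polarizable continuum model of acetonitrile, and the shift is +4.0 kcal/mol. Taking the 368 counted steps of the class together, the barrier shifts by a median of +3.1 kcal/mol, in eight of ten steps by +1.8 kcal/mol to +3.7 kcal/mol; this step is one of the counted; it lies above that span. With a further step of the class in view, add 3.1 kcal/mol to the value in the gas phase, and the result estimates that step's barrier in the conductor-like model of acetonitrile, plus or minus 1.3 kcal/mol, the span's greatest distance from the median; that margin is on the change of medium alone. Taking this step as the case, 30.9 kcal/mol plus 3.1 kcal/mol is 34.0 kcal/mol, while the conductor-like model of acetonitrile gives 34.9 kcal/mol, a distance of 0.9 kcal/mol, inside the margin; the barrier in the gas phase, left as it is, lies 4.0 kcal/mol from the value computed in the conductor-like model of acetonitrile; a step past the span's end nearer the median may still be inside the margin, which goes by the longer side.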